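Two groups sit on one reacting atom of `C[C:6](Cl)=[C:1]=O.C1[CH:2]=[CH:5]1>>C[C@@:6]1(Cl)[C:1](=O)[C@@H:2]2C[C@H:5]12`: C6 of the ketene bears a methyl group and a chlorine atom, and it is joined by a double bond to C1. The step drawn here, read from left to right, is a [2+2] cycloaddition of a ketene with an alkene to a cyclobutanone. C1 is joined to its oxygen by a second double bond, which makes the ketene's two reacting atoms a substituted carbon and a carbonyl carbon. The partner is cyclopropene, a ring of three carbons. Its reacting atoms, C2 and C5, are joined by the ring's double bond, and each bears one hydrogen. Next to both stands the third ring member, a methylene carbon bonded to C2 and to C5. Neither alkene carbon bears any other group.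

The two molecules join across these double bonds. Two bonds form: C6-C5 closes between the substituted carbon of the ketene and one alkene carbon, and C1-C2 closes between the carbonyl carbon and the other alkene carbon. C6-C1 drops to a single bond, and C2-C5 also drops to a single bond. The carbon-oxygen double bond stays as drawn.

New in the product is a four-membered ring of C6, C1, C2 and C5, fused to the three-membered ring along C2-C5. C6 now bears the methyl group, the chlorine atom and two ring bonds, and C1 is the ketone carbon of the new ring. The product as drawn specifies the configuration at C6, C2 and C5.

Both barriers are electronic energies in the gas phase, counted from the separated molecules, on geometries from B3LYP-D3(BJ)/def2-SVP. From B3LYP-D3(BJ)/def2-SVP to ωB97M-V/def2-TZVP this step's barrier goes from 9.2 kcal/mol to 14.1 kcal/mol: by +4.9 kcal/mol. The class's own record, 86 steps computed alike: a median move of +5.5 kcal/mol, eight of ten from +4.8 kcal/mol to +6.7 kcal/mol: this step lies inside that span. The barrier at B3LYP-D3(BJ)/def2-SVP with the class's median added came within 1.2 kcal/mol of the barrier at ωB97M-V/def2-TZVP in eight of ten or more of these steps: allow for as much on a next step of the class. For this step too the sum came within the allowance: 14.7 kcal/mol, 0.6 kcal/mol from its barrier at ωB97M-V/def2-TZVP.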